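`CCC/[CH:8]=[N+:2]1\CCC(=O)[N-:1]1.C[N:3]=[CH2:9]`

Two bonds have to be made, C8-C9 and N1-N3, in the step `CCC/[CH:8]=[N+:2]1\CCC(=O)[N-:1]1.C[N:3]=[CH2:9]>>CCC[C@@H:8]1[N:2]2CCC(=O)[N:1]2[N:3](C)[CH2:9]1`. C8-N2 drops to a single bond, and C9-N3 drops to a single bond as well. Neither pair of atoms comes apart. The five-membered ring of `CCC/[CH:8]=[N+:2]1\CCC(=O)[N-:1]1` holds N1 bonded to N2, with the negative formal charge on N1 and the positive one on N2, and C8, which bears the propyl group, is doubly bonded to N2. In `[CH2:9]=[N:3]C` the methyl group stands on N3, and C9 is a methylene end. The product `CCC[C@H:8]1[CH2:9][N:3](C)[N:1]2C(=O)CC[N:2]12` keeps the old ring and adds a new five-membered ring of C8, N2, N1, N3 and C9, which shares N1 and N2 with the old one.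

As drawn, from left to right, this step is a 1,3-dipolar cycloaddition of an azomethine imine to an imine. This way round is one of two ways in which these two partners could add; calculation alone does not settle which way such partners take in an experiment.

The saddle point, endo in shape, and the minima on both sides were optimised at B3LYP-D3(BJ)/def2-SVP; each other level below is a single-point energy on those geometries. What happens to the barrier of this step when the level changes? How high is it at each level? What reaction energy belongs to each level?

Unless something else is named, barriers are counted from the separated molecules and given in electronic energy, in the gas phase, at B3LYP-D3(BJ)/def2-SVP. Two further levels stand beside this one. Going from B3LYP-D3(BJ)/def2-SVP to PBE0-D3(BJ)/def2-TZVP//B3LYP-D3(BJ)/def2-SVP, in electronic energy in the gas phase, raises the barrier, counted from the separated molecules, by 2.2 kcal/mol. The other single point brings a shift of its own. Going from B3LYP-D3(BJ)/def2-SVP to ωB97X-D/def2-SVP//B3LYP-D3(BJ)/def2-SVP, in electronic energy in the gas phase, raises the barrier, counted from the separated molecules, by 1.7 kcal/mol. With the shifts told, the barriers themselves remain. On the geometries optimised at B3LYP-D3(BJ)/def2-SVP, the saddle point's and those of the minima on both sides, the barrier in electronic energy above the separated molecules in the gas phase comes to 14.8 kcal/mol at B3LYP-D3(BJ)/def2-SVP, 17.0 kcal/mol at PBE0-D3(BJ)/def2-TZVP and 16.5 kcal/mol at ωB97X-D/def2-SVP.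

The product side is still open: how far does the closed product lie from the reactants at each level? For the formation of the two new bonds, the calculation gives a -16.0 kcal/mol reaction energy between the separate, relaxed molecules of the two sides, in electronic energy at B3LYP-D3(BJ)/def2-SVP in the gas phase. Next comes a -17.6 kcal/mol reaction energy between the separate, relaxed molecules of the two sides, in electronic energy at PBE0-D3(BJ)/def2-TZVP//B3LYP-D3(BJ)/def2-SVP in the gas phase. Last comes a -24.3 kcal/mol reaction energy between the separate, relaxed molecules of the two sides, in electronic energy at ωB97X-D/def2-SVP//B3LYP-D3(BJ)/def2-SVP in the gas phase.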